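Bonds to make, read off `CC(=O)[CH:9]=[N+:1]=[N-:4].C/[CH:2]=[N:8]/C>>CC(=O)[C@H:9]1[N:1]=[N:4][N:8](C)[C@H:2]1C`: C9-C2 and N4-N8, while C9-N1 drops to a single bond and C2-N8 drops to a single bond. The step drawn here, read from left to right, is a 1,3-dipolar cycloaddition of a diazo compound to an imine. The diazo compound `CC(=O)[CH:9]=[N+:1]=[N-:4]` has C9 bearing one hydrogen and an acetyl group, and C9 is double-bonded to N1. N1 carries the formal plus charge and is double-bonded to the terminal N4, which carries the formal minus charge. The imine `C/[CH:2]=[N:8]/C` has C2 bearing one hydrogen and a methyl group, and C2 is double-bonded to N8, which bears a second methyl group. At the saddle point the reacting atoms form a ring of five atoms, and the carbonyl group on C9 is s-trans, its oxygen on the side of its bond to C9 away from the double bond C9-N1. The product `CC(=O)[C@H:9]1[N:1]=[N:4][N:8](C)[C@H:2]1C` has a new ring running through C9, N1, N4, N8 and C2. The formal charges on N1 and N4 are gone, C9 and C2 are stereocentres as drawn, and N8 now bears its methyl group, C2 and N4. The geometries come from B3LYP-D3(BJ)/def2-SVP; the barriers, electronic energies in the gas phase, count from the separated molecules. 21.8 kcal/mol at B3LYP-D3(BJ)/def2-SVP, 24.9 kcal/mol at B3LYP-D3(BJ)/def2-TZVP: this step's barrier moves by +3.1 kcal/mol between the two. Among the 67 steps of its class computed alike the median move is +3.3 kcal/mol; between +2.3 kcal/mol and +4.8 kcal/mol lie eight of ten: this step lies inside that span. The rule to carry over to a next step of this class computed alike: barrier at B3LYP-D3(BJ)/def2-SVP plus the class's median gives the barrier at B3LYP-D3(BJ)/def2-TZVP, within 1.5 kcal/mol for eight of ten or more of the steps counted. With nothing added this step's barriers at B3LYP-D3(BJ)/def2-SVP and at B3LYP-D3(BJ)/def2-TZVP lie 3.1 kcal/mol apart; with the median added the sum reads 25.1 kcal/mol and misses by 0.2 kcal/mol: within the allowance. The 67 steps counted include this step.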